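The groups next to the metal open the reading of this step: `O=c1[nH]c(=O)n([C@H]2C[C@@H](O)[C@@H](C[OH:7])O2)nc1[CH:3]=[O:4].[RuH:5]<-1<-2<-3<-4<-5<-6([O:8]CC[NH:6]6C)<-[cH]6[cH]1[cH]2[cH]3[cH]5[cH]64>>O=c1[nH]c(=O)n([C@H]2C[C@@H](O)[C@@H](C[OH:7])O2)nc1[CH2:3][OH:4].[Ru:5]<-1<-2<-3<-4<-56([N:6](CC[O:8]6)C)<-[cH]6[cH]1[cH]5[cH]2[cH]3[cH]46`. At the start Ru5 carries benzene and an amino alkoxide. Ru5 also holds the hydride H5, while the amine nitrogen N6 of the chelate holds H6 and a methyl group, and a carbon bridge joins N6 to the alkoxide oxygen O8. The change drawn is a transfer of two hydrogens, one from ruthenium and one from nitrogen, to a carbonyl group. That carbonyl group is the aldehyde C3-O4 on the base of a nucleoside, whose sugar ring carries a hydroxymethyl group ending in H7. Behind energies and structures stands a neural network potential, OrbMol v2. As drawn, C3-H5 and O4-H6 form, and Ru5-H5 and N6-H6 break. In the drawn end the aldehyde has become a hydroxymethyl group, and N6 is bonded to the metal, the methyl group and the bridge alone. Do the partners separate at either end of the step, and where does the aldehyde lie relative to the ring ligand? At the start and at the end the two drawn molecules form one complex. In the arrangement computed, the aromatic ring on C3 points away from the ring ligand of Ru5. Do the hydride and the proton leave in step, or does the hydride go ahead? Does the contact between H7 and O8 persist along the way? No bond lengths are given for the start and the end, as too few were checked. The shape at the saddle point comes next. C3-H5 is 1.19 Å at the transition state, and Ru5-H5 measures 2.04 Å at the transition state. At the transition state O4-H6 comes to 1.38 Å, and at the transition state N6-H6 reads 1.15 Å. The angle Ru5-H5-C3 is 143° in the transition structure, and the angle N6-H6-O4 measures 165° in the transition state. O4-C3 is 1.32 Å at the saddle, and at the saddle point Ru5-N6 stands at 2.10 Å. At the transition state the hydride lies nearer to carbon than to the metal but still bridges both, and the proton is on the move. A stop on the way, at an ion pair in which only the hydride has moved, is not ruled out by this method, and it would mean a second saddle point. The distance H7···O8 reads 1.9 Å in the transition structure, against 1.7 Å in the first minimum and 1.8 Å in the second minimum. OrbMol v2 approximates ωB97M-V/def2-TZVPD; a small network taught at this level on similar steps corrected its electronic energies. The energies come last. Gas-phase electronic energy is meant, measured from the starting form. The step requires a climb of 15.8 kcal/mol to the saddle point. The start is one located arrangement of the partners, in one conformer, which need not be the lowest. The step ends 6.1 kcal/mol below its start. Zero-point energy is missing from the electronic energies, and a hydrogen moves in this step.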